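Let us put the reaction on the board: `c1([C:9]#[CH:4])nnn(c1)C[C@H]1CN(c2ccc(c(c2)F)C2CCS(=O)(=O)CC=2)C(=O)O1.c1cc(ccc1C[N:2]=[N+:5]=[N-:3])F>>[n:5]1[n:3][c:9](-c2nnn(C[C@H]3CN(C(=O)O3)c3cc(c(cc3)C3=CCS(CC3)(=O)=O)F)c2)[cH:4][n:2]1Cc1ccc(cc1)F`. At first sight the forecaster thought of a thermal, uncatalysed and concerted union of two molecules. The forecaster was given the structures, the bonds that change, the method and what was asked, but no number.

In kind, the step is a cycloaddition of an azide to a terminal alkyne that gives the 1,4-triazole.

Let us read the drawing before anything else. On the left, the substrate carries its alkyne on a triazole ring, with C9 bonded to that ring and C4 bearing the terminal hydrogen. The fluorobenzyl azide has N2 on the benzylic carbon, N5 in the centre and N3 at the open terminus. On the right, C4-N2 and C9-N3 are new bonds, and N5 stands between N2 and N3 in the new ring. The oxazolidinone, the fluorinated benzene ring and the sulfone ring appear unchanged on both sides.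

The forecaster reasoned that the triazolyl ring on the alkyne would be a mild acceptor. It reasoned that this ring should lower the barrier only slightly. The fluorobenzyl group should act much like a plain alkyl group on the azide, and the distant oxazolidinone and sulfone should play no direct electronic part. The forecaster expected the cost to lie mainly in bending the azide and the alkyne. Dispersion contact between the two partners should offset some of that cost. The forecaster concluded on one figure for the barrier from these considerations.

The forecaster reasoned that the substituent on C9 should polarise the alkyne and make C4 the more electrophilic end. It expected the more electron-rich N2 to bond to C4 somewhat ahead of the other bond. The forecaster expected C9-N3 to be slightly the longer of the two.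

Now we turn to the calculation. The neural network potential OrbMol v2 gave the energies and coordinates. The potential imitates ωB97M-V/def2-TZVPD. A small network trained on like steps at the potential's target DFT level corrected geometries and energies alike. Gas-phase electronic energy is meant, counted from the isolated molecules.

How high is the climb? The calculation yields an activation barrier of 16.6 kcal/mol. The blind guess of 17.0 kcal/mol for the barrier was 0.4 kcal/mol too high. The whole step comes with an energy change of -79.9 kcal/mol, between the separate, relaxed molecules of both sides. The barrier is that of a single starting conformer.

Now the bonds at the transition state. Wiberg bond orders and charges stem from GFN2-xTB. At the transition state the two forming bonds show a bond order of 0.26 for C4-N2 at the transition state and a bond order of 0.24 for C9-N3. The alkyne bond and the two azide bonds stand at a bond order of 2.54 for C4-C9, a bond order of 1.47 for N2-N5 and a bond order of 2.10 for N5-N3.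

The product gives the scale, with C4-N2 of length 1.35 Å at the product end of the path and C9-N3 measuring 1.36 Å at the path's product end. The saddle point itself shows C4-N2 of length 2.11 Å in the transition structure. The forecast of 2.16 Å for C4-N2 proved 0.05 Å too long. On the other side of the azide we find a C9-N3 separation of 2.23 Å at the transition state. The guess of 2.24 Å for C9-N3 lay 0.01 Å too long.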